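Look at the two structures with me, and begin where the forecaster began. The forecaster pictured a carbon atom sliding from one neighbour to another in one continuous motion. Here is the reaction with its labels: `C[CH:7]1OC(=O)[C:4](N)=[CH:8][C:9]1=[O:5]>>C[CH:7]1OC(=O)[C:4]1(N)[CH:8]=[C:9]=[O:5]`. What can you read off the drawing yourself? In the reactant `C[CH:7]1OC(=O)[C:4](N)=[CH:8][C:9]1=[O:5]` the atom C7 carries a methyl group and sits in a six-membered ring, bonded to the ring oxygen on one side and to the ketone carbon C9 on the other. C4 carries the amino group and is drawn with a double bond to C8. In the product `C[CH:7]1OC(=O)[C:4]1(N)[CH:8]=[C:9]=[O:5]` the ring has four members, C4 has become a quaternary carbon, and the chain from C8 through C9 to O5 hangs outside the ring as a ketene. So C7-C9 breaks and C7-C4 forms.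

How did the reasoning go on from there? The forecaster mistakenly reasoned that the amino group, which in fact makes the far carbon C8 the electron-rich one, would feed electrons toward C4 and make it the natural place for the migrating carbon to land. It thought that this should take something off the barrier. The forecaster expected only slight help from the methyl group on C7 and from the ester carbon next to C4. Against that, the forecaster argued that the small ring of the product would be costly and that the conjugated unit of the reactant would be destroyed. The forecaster concluded that the step should run strongly against the energy, and that the transition state should therefore lie late and look like the product. From this the forecaster inferred that C7 would already be close to C4, and that the bond from C7 to C9 would be stretched somewhat further than that. With conjugation lost and a small ring built, the forecaster expected a high barrier.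

Now to the calculation, one question at a time. Where is the migrating carbon at the saddle point? Take the new bond to begin with: the optimised structure has C7-C4 at 2.26 Å at the transition state, against C7-C4 at 1.58 Å at the product end of the path. On this distance, the blind forecast of 1.95 Å for C7-C4 at the transition state came out 0.31 Å too short. And the old bond? It starts as C7-C9 at 1.53 Å at the reactant end of the path, and the saddle point shows C7-C9 at 2.48 Å at the transition state. The forecast of 2.08 Å for C7-C9 came out 0.40 Å too short. Side by side, C7-C9 at the transition state, 2.48 Å, is longer than C7-C4, 2.26 Å. The reacting atoms C7, C4, C8 and C9 form a ring of four atoms there, and the structure has a single imaginary frequency of 345i cm-1. Which bond does that mode move? In it, of the stretching of the two forming and breaking bonds in the imaginary mode, C7-C9 makes up 82%.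

How high is the climb? A word on conventions before any energy: barriers are counted from the minimum at the reactant end of the path; unless something else is named they are given in electronic energy, in the gas phase, at ωB97M-V/def2-TZVP//B3LYP-D3(BJ)/def2-SVP. You can check how the answer depends on the method, for keeping the structures of the saddle point and of the minima on both sides as B3LYP-D3(BJ)/def2-SVP gave them, the barrier in electronic energy above the minimum at the reactant end of the path in the gas phase is 73.6 kcal/mol at B3LYP-D3(BJ)/def2-SVP, 76.4 kcal/mol at M06-2X/def2-TZVP and 75.6 kcal/mol at ωB97M-V/def2-TZVP. The product end lies at a reaction energy of 33.2 kcal/mol in electronic energy between the minima at the two ends of the path at ωB97M-V/def2-TZVP//B3LYP-D3(BJ)/def2-SVP in the gas phase. The climb itself comes out as a 75.6 kcal/mol barrier in electronic energy above the minimum at the reactant end of the path at ωB97M-V/def2-TZVP//B3LYP-D3(BJ)/def2-SVP in the gas phase. As for that figure, the blind forecast of 52.0 kcal/mol for the barrier in electronic energy above the minimum at the reactant end of the path at ωB97M-V/def2-TZVP//B3LYP-D3(BJ)/def2-SVP in the gas phase came out 23.6 kcal/mol too low.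

How far have the bonds come when the top is reached? You need one definition here: by bond order is meant the Wiberg bond order in the IAO basis, by charge the IAO charge, at B3LYP-D3(BJ)/def2-SVP. Bond by bond, C7-C9 has made 81% of its change in bond order at the transition state, while C7-C4 has made 40% of its change in bond order. The bond orders themselves show C7-C9 with a bond order of 0.18 and C7-C4 with a bond order of 0.37. The ketene end is taking shape too, with C9-C8 with a bond order of 1.57, C9-O5 with a bond order of 1.99 and C4-C8 with a bond order of 1.08. Over the pair, the two forming and breaking bonds have made 60% of their change in bond order on average. That brings you to the place of the saddle point along the path: the blind forecast that the transition state would be late holds: this is a late transition state.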